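Notes to self, the bonds to make and break, with the labels on the drawing: `C[C:8]#[CH:4].C[S:7][OH:3]>>C[C:8](=[CH2:4])[S@:7](C)=[O:3]`. As drawn, from left to right, this step is a syn addition of a sulfenic acid to an alkyne over five centres, giving the vinyl sulfoxide.

Two bonds form, C4-H3 and C8-S7, and one breaks, O3-H3. On the left side stand two molecules. Propyne is a terminal alkyne: C4 is the end carbon, carrying one hydrogen, and C8 is the inner carbon, carrying the methyl group. Methanesulfenic acid has a methyl group on sulfur S7, and its hydroxyl hydrogen H3 sits on O3. On the right side stands one molecule, the vinyl sulfoxide. The end carbon C4 is a methylene there, with the former H3 as one of its two hydrogens, and the sulfur sits on the inner carbon C8. The C4-C8 triple bond of the alkyne is drawn as a double bond in this product. The sulfur-oxygen bond, single in the acid, is drawn double in the sulfoxide. S7 is drawn as a stereocentre, with one configuration specified.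

Throughout this class two molecules become one; the geometries, the harmonic frequencies and the energies all come from one level, B3LYP-D3(BJ)/def2-SVP in the gas phase; the two reaction energies told here are taken between the separate, relaxed molecules of the two sides, as the product side's energy less the reactant side's. In electronic energy the reaction energy is -25.2 kcal/mol, with zero-point energy -22.2 kcal/mol: this step's correction comes to +3.0 kcal/mol. Zero-point energy is what vibrations hold even at absolute zero; one molecule made from two has more vibrations than the two had together. Taking every class together, over 22,029 computed steps in which two molecules become one, none larger than 28 non-hydrogen atoms, the median of the corrections is +4.5 kcal/mol and four in five fall between +3.4 kcal/mol and +5.6 kcal/mol; for a step whose class is not counted, that gives: electronic reaction energy plus 4.5 kcal/mol, margin 1.1 kcal/mol. That margin comes from the classes counted, most of them cycloadditions, and holds less often outside them. In this one class 289 steps are counted: median correction +2.9 kcal/mol, four fifths of them between +2.7 kcal/mol and +3.1 kcal/mol; the step told here stands inside that range. Knowing the class sharpens the estimate: add 2.9 kcal/mol to the electronic reaction energy of a further step to reach the one with zero-point energy, margin 0.2 kcal/mol, that range's farthest reach from its median; a margin here is on the correction alone, not on the reaction energy's own accuracy. For this step the coarser estimate is -20.7 kcal/mol, the computed value -22.2 kcal/mol: 1.5 kcal/mol away, outside the coarser rule's margin of 1.1 kcal/mol. The class's rule, worked likewise: -25.2 kcal/mol plus 2.9 kcal/mol gives -22.3 kcal/mol, 0.1 kcal/mol from the computed -22.2 kcal/mol, inside the class's margin of 0.2 kcal/mol; the nearer estimate is the class's.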